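`CC(C)C1([S@H+:2][Si-:7](C)C)CC1>>CC(C)C1([S:2][SiH:7](C)C)CC1`

`C[Si-:7](C)[S@H+:2]C1(c2cccc(Cl)c2)CC1>>C[SiH:7](C)[S:2]C1(c2cccc(Cl)c2)CC1`

The two reactions shown share their class: either one, taken from left to right as drawn, is a shift of a hydrogen from sulfur to silicon in the Lewis adduct of a silylene with a single thiol molecule, the second half of the insertion into the S-H bond, computed in the gas phase.

The two reactions differ in one group, the substituent on the three-membered carbon ring: the isopropyl member carries an isopropyl group there, the 3-chlorophenyl member a 3-chlorophenyl group. The left-hand side of each reaction is a single molecule in which one ring carbon bears this group and the sulfur atom S2. S2 also carries the hydrogen atom H2 and is bonded to the silicon atom Si7, which holds two methyl groups. As drawn, S2 has a formal positive charge and Si7 a formal negative charge. The right-hand side is again a single molecule, and both of these formal charges are gone from it. It has the Si7-H2 bond, absent on the left-hand side, and it has lost the S2-H2 bond; these two bond changes are the same in both members. On both sides, the changed group is attached to the ring carbon bonded to S2, which places it one atom away from S2 and two atoms away from Si7.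

A difference of 1.0 kcal/mol or less is too close to call; above that, the lower reaction energy is the more negative or less positive one; what is compared throughout is the electronic reaction energy in the gas phase; a reaction energy is, for both members, the difference between the reactant and the product, each at its lowest located minimum, left-hand side subtracted from right-hand side; at neither level is a structure relaxed again: reactants and products stand as optimised at B3LYP-D3(BJ)/def2-SVP.

At B3LYP-D3(BJ)/def2-SVP, -52.3 kcal/mol is computed as the reaction energy of the isopropyl member, -53.5 kcal/mol as that of the 3-chlorophenyl member, so that the 3-chlorophenyl member lies 1.2 kcal/mol lower.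

At B3LYP-D3(BJ)/def2-TZVP the isopropyl member shows a reaction energy of -53.0 kcal/mol, the 3-chlorophenyl member one of -54.1 kcal/mol; the two differ by 1.1 kcal/mol, with the 3-chlorophenyl member the lower.

Run the 3-chlorophenyl member's reaction forwards and the isopropyl member's backwards, on paper: the energy of that exchange is the 3-chlorophenyl member's reaction energy less the isopropyl member's.

The step from B3LYP-D3(BJ)/def2-SVP to B3LYP-D3(BJ)/def2-TZVP changes the reaction energy of the isopropyl member by -0.7 kcal/mol and that of the 3-chlorophenyl member by -0.6 kcal/mol; that takes the difference from -1.2 kcal/mol to -1.1 kcal/mol: a change of 0.1 kcal/mol.

From 117 reactions of this class 123 pairs were formed and counted: the median sizes are 0.2 kcal/mol for the shift of a reaction energy and 0.2 kcal/mol for the change of a difference; in eight pairs out of ten the change stays at 0.5 kcal/mol or less; a lower member can be named at B3LYP-D3(BJ)/def2-SVP in 60 pairs: at B3LYP-D3(BJ)/def2-TZVP the same member is lower in 50, the other in none, and the call is too close in 10; this pair was itself counted for the class.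

In the case of one more pair from this class, no correction is applied: the difference at B3LYP-D3(BJ)/def2-SVP is taken over at B3LYP-D3(BJ)/def2-TZVP, and eight times out of ten that misses by 0.5 kcal/mol or less; of the 60 ranked pairs the ranking survives in 50; in this class one reaction energy alone shifts no more than a difference changes: 0.2 kcal/mol against 0.2 kcal/mol in the median; agreement between the two settings is counted; the accuracy of either level is a separate matter.

The rule, applied to this pair, misses by 0.1 kcal/mol, within the 0.5 kcal/mol allowed; and the 3-chlorophenyl member keeps the lower reaction energy from B3LYP-D3(BJ)/def2-SVP to B3LYP-D3(BJ)/def2-TZVP.

How often such an estimate holds was counted on some computed cases of the class; for further cases it may hold less often.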